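Which bonds have to be made and broken, atom by atom, can be read from the labels of the reaction as drawn: `COc1ccccc1[C:5]1=[C:2](Cl)[C:4](=[O:3])[C:9](=[O:8])[O:1]1>>COc1ccccc1[C:5]([C:2](Cl)=[C:4]=[O:3])=[O:1].[C-:9]#[O+:8]`. The step drawn here, read from left to right, is a loss of carbon monoxide from a furan-2,3-dione to an alpha-oxoketene. O1-C9 and C9-C4 are the two bonds that break, and both belong to C9. On the left stands one molecule, a five-membered ring of four carbons and one oxygen. Its ring oxygen O1 is bonded to C9 and C5. C9 carries O8 as a carbonyl group, C4 carries O3 as a second carbonyl group, and C4 is bonded to C9 and C2. C2 bears a chlorine atom and is joined to C5 by the ring's double bond. C5 bears an ortho-methoxyphenyl group. On the right stand two molecules. One is carbon monoxide, made up of C9 and O8, with a formal minus charge on C9 and a formal plus charge on O8. The other is an open-chain ketene: C5 is now a ketone carbon with O1 as its oxygen, C2 with its chlorine atom links C5 to C4, and C4 ends the ketene unit with O3. No bond on the product side joins two atoms that were apart in the reactant. O1-C5 rises to a double bond. C4-C2 rises to a double bond, and C2-C5 drops to a single bond. C9-O8 rises to a triple bond. The geometries come from B3LYP-D3(BJ)/def2-SVP and stay the same at both levels; electronic energies in the gas phase are used throughout; each reaction energy is taken between the separate, relaxed molecules of the two sides. This step's reaction energy reads 23.1 kcal/mol at B3LYP/def2-SVP and 25.9 kcal/mol at B3LYP-D3(BJ)/def2-SVP: a shift of +2.8 kcal/mol. Among the 350 steps counted for this class, the median shift is +3.0 kcal/mol, with eight of ten between +2.6 kcal/mol and +3.2 kcal/mol; among those counted, this step lies inside that span. For a further step of this class, the estimate of the reaction energy at B3LYP-D3(BJ)/def2-SVP is the value at B3LYP/def2-SVP plus 3.0 kcal/mol, give or take 0.4 kcal/mol, that span's farthest reach from its median; the margin is on the shift between the two levels alone, not on how accurate either level is. For this step the rule yields 23.1 kcal/mol plus 3.0 kcal/mol, that is 26.1 kcal/mol, where B3LYP-D3(BJ)/def2-SVP gives 25.9 kcal/mol; 0.2 kcal/mol apart, inside the margin.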